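In `C[CH:1]=[CH2:4].N[CH2:3][C:9](N)(O)[OH:2]>>N[C:9](O)=[O:2].C[CH2:1][CH2:4][CH2:3]N`, which bonds have to be made and broken, and what does each molecule bring to them?

C3-C4 and H2-C1 have to be made, and O2-H2 and C9-C3 have to be broken. In this step a carbon-carbon bond forms, a carbon-hydrogen bond forms, a carbon-carbon bond breaks, a hydrogen-oxygen bond breaks, a carbon-oxygen single bond becomes a double bond and a carbon-carbon double bond becomes a single bond; the steps of its class, steps that start from two molecules, taken from a public data set and computed anew, all share this pattern of bonds between the same elements. In the steps of one class the same bonds change and the same ones share an atom; the members have at most 10 non-hydrogen atoms.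

One molecule is propene, a three-carbon alkene: C1 is its inner alkene carbon, bearing the methyl group and one hydrogen, and C4 is its methylene end, bearing two hydrogens. The other molecule is a two-carbon chain. C3 is a methylene carbon bearing an amino group and joined to C9. C9 has four single bonds, to C3, to an amino group, to a hydroxyl group and to O2, and O2 bears H2 as a second hydroxyl group. At the saddle point the reacting atoms O2, H2, C1, C4, C3 and C9 form a ring of six atoms. Two molecules come out. In one, C9-O2 rises to a double bond, and C9 stands with that oxygen, an amino group and a hydroxyl group as carbamic acid. In the other, C1-C4 drops to a single bond, C1 bears the former H2 as a new hydrogen, and C4 bears C3 with its amino group, an unbranched four-carbon chain with the amino group at its end: butylamine.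

The two barriers are taken from the separated molecules; one level serves throughout, B3LYP-D3(BJ)/def2-SVP, for geometries and harmonic frequencies too; free energies are for ideal gases at 1 atm each, 298.15 K; in this class two molecules meet at the saddle point. To reach a free energy of activation the electronic barrier is corrected for zero-point energy, for thermal enthalpy and, through minus the temperature times its change, for entropy. A correction of +6.8 kcal/mol leads from this step's barrier of 77.6 kcal/mol in electronic energy to 84.4 kcal/mol in free energy. The entropy term alone comes to +10.7 kcal/mol: at the saddle point two molecules move as one unit, and free motion has turned into vibration. 67 steps counted for the class: a median correction of +9.3 kcal/mol, four in five between +7.6 kcal/mol and +10.8 kcal/mol; this step's correction lies under that range. Adding 9.3 kcal/mol to the electronic barrier of each of these steps gave the one in free energy to within 1.7 kcal/mol in at least four cases in five: the margin to keep. The rule's answer for this step is 86.9 kcal/mol, the calculated barrier 84.4 kcal/mol; they part by 2.5 kcal/mol: outside the margin. On the same geometries the more reliable ωB97M-V/def2-TZVP gives this step an electronic barrier of 92.5 kcal/mol.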